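Where between its two ends does the transition state of this step lie?

The step as drawn is `COc1ccccc1[N+:4](=[CH2:8])[C-:5](C#N)[C:2](C)=[O:1]>>COc1ccccc1[N:4]1[CH2:8][O:1][C:2](C)=[C:5]1C#N`. As drawn, from left to right, this step is a ring closure of an acyl azomethine ylide to a 4-oxazoline.

Which bonds have to change? On the left, N4 carries a positive formal charge and a double bond to the methylene carbon C8, while its neighbour C5 carries a negative formal charge. C2 stands next to C5 and holds a double bond to O1. The right side holds a five-membered ring. That ring runs through N4, C8, O1, C2 and C5. One bond forms, C8-O1. As drawn, N4-C8 drops to a single bond, C2-O1 drops to a single bond, and C5-C2 rises to a double bond.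

What sits on these atoms? N4 bears the aryl ring with its methoxy group, C5 bears the cyano group, and C2 bears a methyl group.

How close have C8 and O1 come at the saddle point? The optimised structure has C8-O1 measuring 2.08 Å at the transition state, against C8-O1 measuring 1.44 Å at the product end of the path.

How far has the bonding itself come? The bond orders are of Wiberg's kind, in the IAO basis and the charges are IAO charges, at B3LYP-D3(BJ)/def2-SVP. C8-O1 has made 30% of its change in bond order at the transition state, with C8-O1 with a bond order of 0.35. The neighbouring bonds stand at C5-C2 with a bond order of 1.33, N4-C8 with a bond order of 1.43 and C2-O1 with a bond order of 1.47.

What happens to the charge on the two atoms that meet? The calculation places -0.19 e on C8 at the reactant end of the path and -0.01 e on C8 at the transition state. For the oxygen it places -0.47 e on O1 at the reactant end of the path and -0.45 e on O1 at the transition state.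

So where does the saddle point lie, and does anything interrupt the way to the ring? The transition state is early, and the path runs in one stage.

How high is the climb? Here the level is ωB97M-V/def2-TZVP//B3LYP-D3(BJ)/def2-SVP in the gas phase, energies are told in electronic energy and a barrier is measured from the minimum at the reactant end of the path, save where something else is named. The closure of the ring faces a barrier that comes to 6.6 kcal/mol above the minimum at the reactant end of the path, in electronic energy at ωB97M-V/def2-TZVP//B3LYP-D3(BJ)/def2-SVP in the gas phase.

And where does the step end? The ring closure comes out with a reaction energy that comes to -12.0 kcal/mol between the minima at the two ends of the path, in electronic energy at ωB97M-V/def2-TZVP//B3LYP-D3(BJ)/def2-SVP in the gas phase.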